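The reactant `C[C:7]1=[C:6](c2ccc([N+](=O)[O-])cc2)[CH2:3]O[CH2:4]1` is a five-membered ring with one oxygen, and the two carbons bonded to that oxygen, C3 and C4, each carry two hydrogens. C3 is bonded to C6, which bears the nitrophenyl group. C4 is bonded to C7, which bears the methyl group. C6 and C7 share the one double bond of the ring. H3 stands on C3 and H4 on C4. As drawn, the whole step reads `C[C:7]1=[C:6](c2ccc([N+](=O)[O-])cc2)[CH2:3]O[CH2:4]1>>C[c:7]1[c:6](-c2ccc([N+](=O)[O-])cc2)[cH:3]o[cH:4]1.[H][H]`. As drawn, from left to right, this step is a loss of dihydrogen from a five-membered ring (a 1,4-elimination across the ring). The two hydrogens leave as dihydrogen: H3-C3 breaks, C4-H4 breaks and H3-H4 forms. In the drawn product, C3-C6 rises to a double bond, C7-C4 rises to a double bond and C6-C7 drops to a single bond. That product keeps the ring oxygen, with the nitrophenyl group on C6 and the methyl group on C7.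

The saddle point and the minima on both sides were optimised at B3LYP-D3(BJ)/def2-SVP, and each further level here is a single point on those geometries. How high above the reactant does the saddle point stand, what does the step cost between the separate molecules, and how far do these numbers differ from level to level? What follows is electronic energy at B3LYP-D3(BJ)/def2-SVP in the gas phase wherever nothing else is named, with each barrier counted from the reactant at its lowest located minimum. For the barrier, the calculation finds a 51.0 kcal/mol barrier in electronic energy above the reactant at its lowest located minimum at B3LYP-D3(BJ)/def2-SVP in the gas phase. The two sides of the step are separated by a reaction energy of 14.1 kcal/mol in electronic energy between the separate, relaxed molecules of the two sides at B3LYP-D3(BJ)/def2-SVP in the gas phase.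

Two of the single points share a basis set, and they come next. One of them has a 55.4 kcal/mol barrier in electronic energy above the reactant at its lowest located minimum at B3LYP/6-31G(d)//B3LYP-D3(BJ)/def2-SVP in the gas phase, with a reaction energy of 13.8 kcal/mol in electronic energy between the separate, relaxed molecules of the two sides at B3LYP/6-31G(d)//B3LYP-D3(BJ)/def2-SVP in the gas phase. Going from B3LYP-D3(BJ)/def2-SVP to B3LYP/6-31G(d)//B3LYP-D3(BJ)/def2-SVP, in electronic energy in the gas phase, raises the barrier, counted from the reactant at its lowest located minimum, by 4.5 kcal/mol. The other has a 54.2 kcal/mol barrier in electronic energy above the reactant at its lowest located minimum at B3LYP-D3(BJ)/6-31G(d)//B3LYP-D3(BJ)/def2-SVP in the gas phase, with a reaction energy of 15.5 kcal/mol in electronic energy between the separate, relaxed molecules of the two sides at B3LYP-D3(BJ)/6-31G(d)//B3LYP-D3(BJ)/def2-SVP in the gas phase. Going from B3LYP-D3(BJ)/def2-SVP to B3LYP-D3(BJ)/6-31G(d)//B3LYP-D3(BJ)/def2-SVP, in electronic energy in the gas phase, raises the barrier, counted from the reactant at its lowest located minimum, by 3.2 kcal/mol.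

Two levels remain, each with a functional of its own. What do they give for the same saddle point? One of them returns a 51.0 kcal/mol barrier in electronic energy above the reactant at its lowest located minimum at PBE0-D3(BJ)/def2-TZVP//B3LYP-D3(BJ)/def2-SVP in the gas phase, with a reaction energy of 17.3 kcal/mol in electronic energy between the separate, relaxed molecules of the two sides at PBE0-D3(BJ)/def2-TZVP//B3LYP-D3(BJ)/def2-SVP in the gas phase. Going from B3LYP-D3(BJ)/def2-SVP to PBE0-D3(BJ)/def2-TZVP//B3LYP-D3(BJ)/def2-SVP, in electronic energy in the gas phase, moves the barrier, counted from the reactant at its lowest located minimum, by 0.0 kcal/mol, which counts as about the same. The other returns a 54.2 kcal/mol barrier in electronic energy above the reactant at its lowest located minimum at ωB97X-D/def2-SVP//B3LYP-D3(BJ)/def2-SVP in the gas phase, with a reaction energy of 16.6 kcal/mol in electronic energy between the separate, relaxed molecules of the two sides at ωB97X-D/def2-SVP//B3LYP-D3(BJ)/def2-SVP in the gas phase. Going from B3LYP-D3(BJ)/def2-SVP to ωB97X-D/def2-SVP//B3LYP-D3(BJ)/def2-SVP, in electronic energy in the gas phase, raises the barrier, counted from the reactant at its lowest located minimum, by 3.2 kcal/mol.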